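What has to be known about `C(NC(/[CH:6]=[CH:7]/c1ccco1)=O)CNc1ccnc2c1ccc(c2)Cl.C1[CH:9]=[CH:2][CH:8]=[CH:5]1>>c1c(c2c(nc1)cc(Cl)cc2)NCCNC([C@H:6]1[C@H:5]2C[C@H:9]([CH:2]=[CH:8]2)[C@@H:7]1c1occc1)=O`? The forecaster thought that C7-C9 and C6-C5 should form in a single step. One transition state would then carry both partial bonds. Two things need an answer: what that transition state costs, and how long each partial bond is.

Take the cost. The forecaster judged the alkene C6-C7 to be activated only modestly. It reasoned that the amide would be a weaker acceptor than an ester or a ketone because its nitrogen would donate into the carbonyl. It expected the furan ring at C7 to lose part of its conjugation with the alkene at the transition state. The forecaster thought that a substituent on each alkene carbon would add further cost. All this should raise the barrier above that of the parent acrylic systems. What could pull the other way? The forecaster argued that cyclopentadiene should react as a very good diene. It expected contact between the partners to lower the electronic energy as well. From both sides the forecaster inferred one figure for the barrier above the separated molecules.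

Now the partial bonds: which should be the shorter? The forecaster reasoned that the amide would polarise the alkene so that C7 would be the electrophilic end. That should favour C7-C9. It expected the furan ring to offset this in part. The forecaster concluded that the push would be small and the transition state only mildly asynchronous. C7-C9 was expected to be the shorter partial bond and C6-C5 the longer.

What does the drawing itself fix, prior to any number? C7-C9 and C6-C5 are the new bonds of the product. C6-C7 drops to a single bond. C9-C2 and C8-C5 each drop to a single bond as well, and C2-C8 becomes a double bond.

This is a Diels-Alder reaction. OrbMol v2 (a neural network potential) produced energies and coordinates. The potential aims to copy ωB97M-V with def2-TZVPD. A small network trained on like steps at the potential's target DFT level corrected geometries and energies alike. Gas-phase electronic energy is meant, measured from the separate molecules.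

How high is the climb? The calculation gives a barrier that comes to 18.7 kcal/mol. The blind forecast of 16.0 kcal/mol for the barrier turned out 2.7 kcal/mol too low. The barrier is that of one initial conformer.

What separates the two sides of the step? Here this step has a reaction energy of -29.8 kcal/mol, between the separated, relaxed molecules of both sides.

Now the bonds. GFN2-xTB gave the Wiberg bond orders and the charges. How far has each one changed at the saddle point? The new bonds appear as C7-C9 with a bond order of 0.29 at the transition state and C6-C5 with a bond order of 0.36. Then come C6-C7 with a bond order of 1.42 and C9-C2 with a bond order of 1.48. Beside them stand C2-C8 with a bond order of 1.40 and C8-C5 with a bond order of 1.44.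

What do the new bonds measure in the product? The calculation finds C7-C9 at 1.56 Å in the path's last minimum and C6-C5 at 1.55 Å in the path's last minimum.

That leaves the lengths at the transition state. The optimised structure shows C7-C9 of length 2.26 Å at the saddle point. The guess of 2.18 Å for C7-C9 ended up 0.08 Å too short. For the other new bond the same structure has a C6-C5 separation of 2.13 Å at the saddle. The forecast of 2.30 Å for C6-C5 turned out 0.17 Å too long. The guess that C7-C9 would be the shorter partial bond did not hold.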